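`c1cncc([C:1](=[O:6])[CH2:8][B:4]2OCCCO2)c1`

The carbonyl carbon C1 carries a pyridine ring and is double-bonded to O6. Its other neighbour is the methylene carbon C8, and C8 bears B4. B4 belongs to a six-membered ring in which two oxygens flank it and three carbons close the loop. The reaction as drawn is `c1cncc([C:1](=[O:6])[CH2:8][B:4]2OCCCO2)c1>>c1cncc([C:1]([O:6][B:4]2OCCCO2)=[CH2:8])c1`. The step drawn here, read from left to right, is a 1,3-shift of boron from carbon to oxygen in an alpha-boryl ketone. In the drawing, B4-O6 forms and B4-C8 breaks. C8-C1 rises to a double bond and C1-O6 drops to a single bond. C1 stays between C8 and O6, so boron crosses a chain of three atoms.

The forecaster reasoned that trading a carbon-boron bond for a stronger oxygen-boron bond would make the step clearly downhill. It reasoned that the two ring oxygens would already partly satisfy the empty orbital of boron. The contact with the carbonyl oxygen should then be less favorable, and the barrier should go up. The forecaster pictured boron tipping toward O6 with the oxygen lone pair engaging the empty orbital and with B4-C8 still largely intact. Only after this coordination should B4-C8 stretch and break. The oxygen-boron bond was therefore expected to change ahead of the carbon-boron bond. The path should thus have a stage of coordination and a stage of cleavage, and both stages should pass through one saddle point. The forecaster concluded that a downhill step through a constrained ring would put the transition state near the middle of the path. The forecaster inferred a value for the barrier from the same considerations.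

The setting, unless another is named: electronic energy, B3LYP-D3(BJ)/def2-SVP, the gas phase, with a barrier measured from the minimum at the reactant end of the path. The bond orders are of Wiberg's kind, in the IAO basis. The atoms to watch along the path are B4, O6 and C8. 3% into the stretch of the path in which the bonds change, the electronic energy at B3LYP-D3(BJ)/def2-SVP in the gas phase stands at 9.1 kcal/mol above the minimum at the reactant end of the path; B4-O6 is 2.26 Å long (bond order 0.10), B4-C8 is 1.60 Å long (0.89).

Where does the transition state lie? 47% of the stretch of the path in which the bonds change lies before the transition state. The blind forecast that the transition state would be central holds: at the transition state the two forming and breaking bonds stand, on average, at 53% of their change in bond order; under 40% counts as early and over 60% as late, so it is central; the per cent of the stretch measures something else, the place on the way.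

As for its height, the calculation gives a barrier of 25.9 kcal/mol above the minimum at the reactant end of the path, in electronic energy at ωB97M-V/def2-TZVP//B3LYP-D3(BJ)/def2-SVP in the gas phase. The path's own barrier is a barrier of 27.2 kcal/mol above the minimum at the reactant end of the path, in electronic energy at B3LYP-D3(BJ)/def2-SVP in the gas phase. The blind forecast of 21.0 kcal/mol for the barrier in electronic energy above the minimum at the reactant end of the path at B3LYP-D3(BJ)/def2-SVP in the gas phase proved 6.2 kcal/mol too low.

Do the two bonds change together or one after the other? The blind forecast that B4-O6 would change before B4-C8 along the path has the numbers leaning its way: they put B4-O6 ahead, though not by enough on every measure for a firm call. As to the course of the energy, the forecast that the path would run in two stages does not hold: the path has a single stage.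

The bonds to read once more are B4-O6 and B4-C8. 50% into the stretch of the path in which the bonds change, the electronic energy at B3LYP-D3(BJ)/def2-SVP in the gas phase stands at 27.0 kcal/mol above the minimum at the reactant end of the path; B4-O6 is 1.55 Å long (bond order 0.69), B4-C8 is 1.92 Å long (0.45). The path goes on beyond the point at 50% of that stretch: the energy there is still 37.5 kcal/mol above the minimum at the product end of the path. The calculation places the two ends of the path at a reaction energy of -10.5 kcal/mol between the minima at the two ends of the path, in electronic energy at B3LYP-D3(BJ)/def2-SVP in the gas phase.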